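`[C-:9]#[O+:4].C[C:6](=O)[N:7]=C=O`

Two bonds have to be made, C9-C6 and C9-N7, and one has to be given up: C6-N7 breaks. The partners are carbon monoxide, `[C-:9]#[O+:4]`, and the acyl isocyanate `C[C:6](=O)[N:7]=C=O`. In the isocyanate the acetyl carbon C6 is bonded directly to the nitrogen N7. In the product `C[C:6](=O)[C:9](=[O:4])[N:7]=C=O` the carbon C9 stands between these two atoms, so the step amounts to an insertion of one carbon atom into a single bond. C9 arrives with its oxygen O4 still attached, and the product holds two carbonyl groups side by side. At the saddle point C9, C6 and N7 form a three-membered ring of reacting atoms, while O4 lies outside that ring. The saddle point and the minima on both sides of it were optimised at B3LYP-D3(BJ)/def2-SVP in the gas phase; the other levels are single points on those structures. How high is the barrier to such an insertion, counted from the two free molecules? And how does the number differ when the energy is evaluated at another level? A convention comes before the energies: unless something else is named, an energy here is an electronic energy at B3LYP-D3(BJ)/def2-SVP in the gas phase, and a barrier is counted from the separated molecules. The geometry's own level yields a 45.6 kcal/mol barrier in electronic energy above the separated molecules at B3LYP-D3(BJ)/def2-SVP in the gas phase. The single points at the next level give a 48.6 kcal/mol barrier in electronic energy above the separated molecules at B3LYP/def2-SVP//B3LYP-D3(BJ)/def2-SVP in the gas phase. The third level returns a 51.1 kcal/mol barrier in electronic energy above the separated molecules at ωB97M-V/def2-TZVP//B3LYP-D3(BJ)/def2-SVP in the gas phase. Now the shifts against the geometry's own level, in the same order. In electronic energy in the gas phase, the change from B3LYP-D3(BJ)/def2-SVP to B3LYP/def2-SVP//B3LYP-D3(BJ)/def2-SVP raises the barrier, counted from the separated molecules, by 3.0 kcal/mol. In electronic energy in the gas phase, the change from B3LYP-D3(BJ)/def2-SVP to ωB97M-V/def2-TZVP//B3LYP-D3(BJ)/def2-SVP raises the barrier, counted from the separated molecules, by 5.4 kcal/mol.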